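Take the labelled reaction `CCN(CC)c1c(-c2ccc(OC[C:9]#[CH:4])cc2)c1=O.C1CCC([N:6]=[N+:8]=[N-:2])CC1>>CCN(CC)c1c(-c2ccc(OC[c:9]3[cH:4][n:6](C4CCCCC4)[n:8][n:2]3)cc2)c1=O`: the bonds to be made are C4-N6 and C9-N2. No bond is drawn as breaking outright. Beside the new bonds, the ones to watch are C4-C9, N6-N8 and N8-N2, and each of these keeps its two atoms joined in the product.

This is a cycloaddition of an azide to a terminal alkyne that gives the 1,4-triazole.

What sits on the reacting atoms? In the substrate, C4 and C9 are joined by a triple bond. C4 carries a hydrogen, and C9 carries a methylene group bound to an ether oxygen on a benzene ring. Beyond that benzene ring lies a three-membered ring with a carbonyl group and a diethylamino group. In the cyclohexyl azide, the cyclohexyl ring sits on N6, and N8 stands between N6 and N2, with a formal positive charge on N8 and a formal negative charge on N2. In the product, C4, C9, N2, N8 and N6 make up one ring. Behind both energies and geometries stands OrbMol v2, a neural network potential. The potential approximates ωB97M-V/def2-TZVPD. Geometries and energies both include a correction from a small network taught on related steps at the potential's target DFT level.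

Each new bond joins one end of the alkyne to one end of the azide. Do the two have the same length at the saddle point? C4-N6 at the saddle, 2.07 Å, is shorter than C9-N2, 2.19 Å. For comparison, the computation yields C4-N6 of length 1.34 Å at the path's end and a C9-N2 distance of 1.36 Å at the path's product end.

Throughout, Wiberg bond orders and charges stem from GFN2-xTB. How far have the new bonds formed at the saddle point, and what has become of the bonds of the reactants? The computed structure shows C4-N6 with a bond order of 0.29 in the transition state and C9-N2 with a bond order of 0.26. Beside them stand C4-C9 with a bond order of 2.57, N6-N8 with a bond order of 1.45 and N8-N2 with a bond order of 2.10.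

Now the energies. Here, barriers are counted from the isolated molecules, as gas-phase electronic energy.

How high is the climb? The reactants face a 15.4 kcal/mol barrier. The path was traced from a single initial conformer.

And where do the products stand? For the step as a whole the computation returns a reaction energy that comes to -77.6 kcal/mol, between the separated, relaxed molecules of the two sides.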